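Which bonds have to be made and broken in `C[C:3](=[C:5](N)N)[CH2:9][OH:1]>>C[C:3]([C:5](N)(N)[OH:1])=[CH2:9]`, and what should I allow for in the barrier of a step like this one?

C5-O1 has to be made and C9-O1 has to be broken. Sorted by what happens to the bonds, this step stands with steps that start from one molecule, from two public data sets, recomputed alike, in which likewise a carbon-oxygen bond forms, a carbon-oxygen bond breaks, a carbon-carbon single bond becomes a double bond and a carbon-carbon double bond becomes a single bond. For the class it counts which bonds change and which of them share an atom, nothing else in the molecule; no member has more than 10 non-hydrogen atoms. Take the reactant, `C[C:3]([CH2:9][OH:1])=[C:5](N)N`, atom by atom. It is an open-chain alkene that is also a primary alcohol, with its double bond between C3 and C5. C5 carries two amino groups and no hydrogen. C3 carries a methyl group and the methylene carbon C9, and C9 carries two hydrogens and the hydroxyl oxygen O1. The chain that matters runs O1, C9, C3, C5, with C9 and C3 lying between the oxygen and its new partner. The hydroxyl group shifts from C9 across C3 to C5, and O1 keeps its hydrogen. C5-C3 drops to a single bond, and C9-C3 rises to a double bond. At the saddle point the reacting atoms O1, C9, C3 and C5 form a ring of four atoms. The product, `[CH2:9]=[C:3](C)[C:5](N)(N)[OH:1]`, is an isomer of the reactant. Its new double bond ends in the methylene carbon C9, and C5 now bears the hydroxyl group beside its two amino groups.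

On geometries from B3LYP-D3(BJ)/def2-SVP throughout: electronic energies in the gas phase, with barriers from the minimum at the reactant end of the path. Between M06-2X/def2-TZVP and ωB97M-V/def2-TZVP this step's barrier moves by -3.9 kcal/mol: from 55.2 kcal/mol to 51.3 kcal/mol. Of its class 302 steps are computed alike: for them that move has a median of -3.6 kcal/mol, and eight of ten lie between -4.7 kcal/mol and -2.9 kcal/mol: this step lies inside that span. The barrier at M06-2X/def2-TZVP with the class's median added came within 1.1 kcal/mol of the barrier at ωB97M-V/def2-TZVP in eight of ten or more of these steps: allow for as much on a next step of the class. Left as it stands, this step's 55.2 kcal/mol at M06-2X/def2-TZVP lies 3.9 kcal/mol from its barrier at ωB97M-V/def2-TZVP; the class's median added gives a sum of 51.6 kcal/mol, 0.3 kcal/mol away: within the allowance. This step is one of the 302 steps counted.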